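`O=[N+]([O-])c1ccc([S-:8])cc1.[CH3:9][Br:7]`

The question is how high the barrier of the step below is, and what that number depends on.

S8 carries the negative charge and is bonded to a ring of six carbons, with a nitro group on the ring carbon para to S8. C9 is a methyl carbon, bearing three hydrogens and Br7. The reaction as drawn is `O=[N+]([O-])c1ccc([S-:8])cc1.[CH3:9][Br:7]>>O=[N+]([O-])c1ccc([S:8][CH3:9])cc1.[Br-:7]`. S8-C9 forms and C9-Br7 breaks, so bromine leaves as bromide and the sulfur of the product carries a methyl group and no charge. As drawn, from left to right, this step is a bimolecular nucleophilic substitution of an alkyl halide by an anion.

From the structures alone the forecaster reasoned that a methyl carbon would be the most accessible electrophilic carbon possible and that bromide would be a good leaving group. Both features should ease the attack. The forecaster argued that the para nitro group would draw charge off sulfur into the ring and onto its oxygens, and that the thiolate would then be less nucleophilic. That should raise the barrier. The forecaster judged that a large and polarizable sulfur should still attack a methyl carbon readily. The forecaster assumed that the continuum would stabilise the separated thiolate better than a transition state that spreads its charge over three atoms, which should again raise the barrier. For the reaction energy, a strong new carbon-sulfur bond was expected to replace a weaker carbon-bromine bond. The forecaster reasoned that the loss of delocalisation in the thiolate should temper that gain, while good solvation of bromide should keep the step clearly downhill.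

For the numbers themselves, unless something else is named, an energy here is an electronic energy at ωB97M-V/def2-TZVP on geometries from B3LYP-D3(BJ)/ma-def2-SVP (with p functions on hydrogen) in a conductor-like polarizable continuum model of acetonitrile and a barrier is counted from the separated molecules; the geometries were optimised in that medium too. On that convention the calculation finds a 12.1 kcal/mol barrier in electronic energy above the separated molecules at ωB97M-V/def2-TZVP//B3LYP-D3(BJ)/ma-def2-SVP (with p functions on hydrogen) in a conductor-like polarizable continuum model of acetonitrile. The blind forecast of 12.0 kcal/mol for the barrier in electronic energy above the separated molecules at ωB97M-V/def2-TZVP//B3LYP-D3(BJ)/ma-def2-SVP (with p functions on hydrogen) in a conductor-like polarizable continuum model of acetonitrile turned out 0.1 kcal/mol too low, which counts as a hit.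

Other kinds of energy give the same saddle point other numbers. Zero-point energy enters next, with a 12.3 kcal/mol barrier in electronic energy with zero-point energy above the separated molecules at ωB97M-V/def2-TZVP//B3LYP-D3(BJ)/ma-def2-SVP (with p functions on hydrogen) in a conductor-like polarizable continuum model of acetonitrile. The enthalpy of activation is the heat content of the transition state minus that of the reactants, which means the electronic energy difference plus the zero-point, thermal and pressure-volume terms. For that quantity the calculation has a 12.5 kcal/mol barrier in enthalpy above the separated molecules at ωB97M-V/def2-TZVP//B3LYP-D3(BJ)/ma-def2-SVP (with p functions on hydrogen) in a conductor-like polarizable continuum model of acetonitrile. Free energy brings a 20.9 kcal/mol barrier in free energy (harmonic, 1 atm) above the separated molecules at ωB97M-V/def2-TZVP//B3LYP-D3(BJ)/ma-def2-SVP (with p functions on hydrogen) in a conductor-like polarizable continuum model of acetonitrile. The Grimme treatment of the low modes gives a 22.4 kcal/mol barrier in free energy (low modes after Grimme, 1 atm) above the separated molecules at ωB97M-V/def2-TZVP//B3LYP-D3(BJ)/ma-def2-SVP (with p functions on hydrogen) in a conductor-like polarizable continuum model of acetonitrile. The standard state is the last setting to vary, and it brings a 19.0 kcal/mol barrier in free energy (harmonic, 1 M) above the separated molecules at ωB97M-V/def2-TZVP//B3LYP-D3(BJ)/ma-def2-SVP (with p functions on hydrogen) in a conductor-like polarizable continuum model of acetonitrile and a 20.5 kcal/mol barrier in free energy (low modes after Grimme, 1 M) above the separated molecules at ωB97M-V/def2-TZVP//B3LYP-D3(BJ)/ma-def2-SVP (with p functions on hydrogen) in a conductor-like polarizable continuum model of acetonitrile.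

All of these start from the separated molecules. The two partners also form a complex at the reactant end of the path, and this minimum is a starting point of its own. From there the computed climb is a 13.5 kcal/mol barrier in electronic energy above the complex of the two partners at ωB97M-V/def2-TZVP//B3LYP-D3(BJ)/ma-def2-SVP (with p functions on hydrogen) in a conductor-like polarizable continuum model of acetonitrile. The same zero serves for a 16.6 kcal/mol barrier in free energy (harmonic, 1 atm) above the complex of the two partners at ωB97M-V/def2-TZVP//B3LYP-D3(BJ)/ma-def2-SVP (with p functions on hydrogen) in a conductor-like polarizable continuum model of acetonitrile. It also serves for a 14.8 kcal/mol barrier in free energy (low modes after Grimme, 1 atm) above the complex of the two partners at ωB97M-V/def2-TZVP//B3LYP-D3(BJ)/ma-def2-SVP (with p functions on hydrogen) in a conductor-like polarizable continuum model of acetonitrile. That leaves the distance between the two zeros. As for that gap, counted from the complex of the two partners the barrier in electronic energy at B3LYP-D3(BJ)/ma-def2-SVP (with p functions on hydrogen) in a conductor-like polarizable continuum model of acetonitrile is 1.5 kcal/mol higher than counted from the separated molecules. The depth of the complex is no sharp number here: in a double-zeta basis close partners borrow each other's basis functions, and that lowers both the complex and the transition state by a few kcal/mol against the separated molecules.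

The step has a reaction energy that comes to -29.2 kcal/mol in electronic energy between the minima at the two ends of the path at ωB97M-V/def2-TZVP//B3LYP-D3(BJ)/ma-def2-SVP (with p functions on hydrogen) in a conductor-like polarizable continuum model of acetonitrile. It also has a reaction energy that comes to -26.0 kcal/mol in electronic energy between the minima at the two ends of the path at B3LYP-D3(BJ)/ma-def2-SVP (with p functions on hydrogen) in a conductor-like polarizable continuum model of acetonitrile. The calculation adds a reaction energy that comes to -27.6 kcal/mol in electronic energy between the separate, relaxed molecules of the two sides at ωB97M-V/def2-TZVP//B3LYP-D3(BJ)/ma-def2-SVP (with p functions on hydrogen) in a conductor-like polarizable continuum model of acetonitrile. As for the energy of the whole step, the blind forecast of -18.0 kcal/mol for the reaction energy in electronic energy between the separate, relaxed molecules of the two sides at ωB97M-V/def2-TZVP//B3LYP-D3(BJ)/ma-def2-SVP (with p functions on hydrogen) in a conductor-like polarizable continuum model of acetonitrile turned out 9.6 kcal/mol too high.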